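Put yourself in the forecaster's seat, with nothing but the drawn structures in front of you. The forecaster thought at once of a four-centre fragmentation. What can you read off the drawing yourself? The reactant is `NOC(=O)[C@H](O)C=O`, with labels `N[O:6][C:7](=O)[C@H:9](O)[CH:3]=O`. C7 is the ester carbon, and it carries O6, the oxygen that bears the amino group. C9 is the carbon with the hydroxyl group, and it sits between C7 and the aldehyde carbon C3. The products are `O=[C:7]=[CH:9]O` and `N[O:6][CH:3]=O`. To get there, C3-O6 forms, C9-C3 breaks and C7-O6 breaks. The reacting atoms O6, C7, C9 and C3 make a ring of four atoms at the transition state.

How did the reasoning go from there? The forecaster reasoned that a single oxygen handed across such a small ring would have poor orbital overlap, so that the climb should be costly. It thought that the hydroxyl group on C9 would steady the electron demand developing at that carbon. The forecaster argued that the amino group should make O6 a fair leaving group from C7. It reasoned that C3 would take up O6 much as an aldehyde carbon takes up a nucleophile. These helpers were expected to ease the climb somewhat, but the forecaster judged that the four-centre geometry would still decide its size.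

And the geometry? The forecaster pictured O6 as still partly tied to C7 while it reaches for C3, so that the bond from C7 to O6 should be stretched yet unbroken. The bond from C9 to C3 was expected to be the longer of the two, since the forecaster assumed that a bond between two carbons would have to lengthen further on its way to fragments. With the old bonds partly gone and the new one partly made, the forecaster concluded that the transition state would be central.

Now you can turn to the calculation, and the lengths come up ahead of any energy. Where does the carbon-carbon bond start? The optimised structures have C9-C3 at 1.53 Å at the reactant end of the path, and the saddle point shows C9-C3 at 2.19 Å at the transition state. On that distance, the forecast of 2.10 Å for C9-C3 came out 0.09 Å too short, which counts as a hit. The leaving oxygen is next: the calculation finds C7-O6 at 1.36 Å at the reactant end of the path and then C7-O6 at 1.68 Å at the transition state. The forecast of 1.90 Å for C7-O6 came out 0.22 Å too long. The new bond completes the ring, with C3-O6 at 1.69 Å.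

How far have the bonds come by then? A word on terms before you look: by bond order is meant the Wiberg bond order in the IAO basis, by charge the IAO charge, at B3LYP-D3(BJ)/def2-SVP. In those terms C9-C3 has covered 68% of the way to its product bond order at the transition state, while C3-O6 has covered 49% of the way to its product bond order and C7-O6 has covered 49% of the way to its product bond order. You can also note that on average the three forming and breaking bonds stand at 55% of their change in bond order. As to where the saddle point lies along the way, the blind forecast that the transition state would be central holds: the saddle point is central.

That leaves the height of the climb. Here you need the convention: the level is ωB97M-V/def2-TZVP//B3LYP-D3(BJ)/def2-SVP in the gas phase and the energies are given in electronic energy, unless something else is named; a barrier is counted from the minimum at the reactant end of the path. How high is it? The computed path has a barrier in electronic energy above the minimum at the reactant end of the path at ωB97M-V/def2-TZVP//B3LYP-D3(BJ)/def2-SVP in the gas phase that comes to 70.7 kcal/mol. Set against that number, the blind forecast of 55.0 kcal/mol for the barrier in electronic energy above the minimum at the reactant end of the path at ωB97M-V/def2-TZVP//B3LYP-D3(BJ)/def2-SVP in the gas phase came out 15.7 kcal/mol too low.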